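Notes to self on the ring-forming step `C=CC[N+:5](=[CH2:6])[O-:9].CC(=O)N[CH:4]=[CH2:1]>>C=CC[N:5]1[CH2:6][CH2:1][C@@H:4](NC(C)=O)[O:9]1`.

Start with what sits where. The three-atom partner is `C=CC[N+:5](=[CH2:6])[O-:9]`. Its reacting atoms are C6, N5 and O9. C6 is a bare methylene end, double-bonded to N5 as drawn. N5 carries the formal positive charge and an allyl group. O9 carries the formal negative charge and has N5 as its only neighbour. The allyl group has an alkene of its own, but none of its carbons is labelled, and it is drawn unchanged in the product.

The two-atom partner is `CC(=O)N[CH:4]=[CH2:1]`. C1 is the terminal methylene carbon of the alkene. C4 is the inner alkene carbon, and it bears the nitrogen of the acetamide group. The two alkene ends are therefore unlike: one has only hydrogens, the other has an amide nitrogen attached.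

The product is `C=CC[N:5]1[CH2:6][CH2:1][C@@H:4](NC(C)=O)[O:9]1`, a saturated five-membered ring containing N5 and O9 side by side. Going round it: N5, C6, C1, C4, O9 and back to N5. C4 is now a stereocentre carrying both O9 and the acetamide nitrogen.

Bond bookkeeping from the drawings. C6-C1 forms. O9-C4 forms. C6-N5 drops to a single bond. C1-C4 drops to a single bond. The formal charges on N5 and O9 are gone in the product. At the transition state the reacting atoms form a ring of five atoms, and the arrangement treated is the exo one.

Questions to carry along the path. How high is the barrier? Where on the path does the transition state lie? How do the bond changes spread over the path? Where does each of the two new bonds reach the midpoint of its change?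

Conventions before any number: by bond order is meant the Wiberg bond order in the IAO basis, by charge the IAO charge. Also, the level is B3LYP-D3(BJ)/def2-SVP in the gas phase and the energies are given in electronic energy, unless something else is named; a barrier is counted from the complex of the two partners.

The starting end of the stretch comes up now, and the things to look at are the two gaps between the partners, methylene to methylene and oxygen to the amide-bearing carbon. In the calculation, at 2% of the stretch of the path in which the bonds change the electronic energy at B3LYP-D3(BJ)/def2-SVP in the gas phase is 8.0 kcal/mol above the complex of the two partners, with C6-C1 at 2.76 Å (bond order 0.05), O9-C4 at 2.62 Å (0.05).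

Next, the same two gaps near the middle of the stretch, with the energy beside them. There, at 50% of that stretch the energy is 16.3 kcal/mol, with C6-C1 at 2.02 Å (bond order 0.52), O9-C4 at 2.20 Å (0.33).

Where is the top relative to these points? According to the computed path, the transition state lies at 45% of the stretch of the path in which the bonds change. In addition, judged by how far the bond changes have come, the transition state is early.

On the spread of the bond changes, along the path the bonds change in one stage.

For the midpoints of the two new bonds, the computed bond orders say that C6-C1 reaches half of its change at 49% of the stretch of the path in which the bonds change. For the other one, O9-C4 reaches half of its change at 63% of that stretch.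

Now the height of the climb. The path's own top corresponds to a 16.7 kcal/mol barrier in electronic energy above the complex of the two partners at B3LYP-D3(BJ)/def2-SVP in the gas phase. A single-point energy on the same geometries yields an 18.9 kcal/mol barrier in electronic energy above the complex of the two partners at ωB97M-V/def2-TZVP//B3LYP-D3(BJ)/def2-SVP in the gas phase.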